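Let us begin with the ring of six atoms in which the bonds change, and read it off the step as drawn: `C[c:9]1o[c:7](C)[cH:3][cH:5]1.c1coc([CH:2]=[O:1])n1>>C[C@:9]12O[C@:7](C)([CH:3]=[CH:5]1)[O:1][C@H:2]2c1ncco1`. The atoms of that ring, in order, are C9, C5, C3, C7, O1 and C2. The step drawn here, read from left to right, is a hetero-Diels-Alder reaction of a diene with a heterodienophile.

On the left we have a five-membered ring with a methyl group on C9 and another on C7, the two carbons bonded to the ring oxygen; C5 and C3 complete it. The aldehyde partner brings C2 and O1, with C2 attached to a second five-membered ring that holds oxygen and nitrogen. Two bonds form: C9-C2 and C7-O1. C5-C3 rises to a double bond, C9-C5 drops to a single bond, C3-C7 drops to a single bond, and C2-O1 drops to a single bond. The old ring oxygen remains as a bridge between C9 and C7. The transition state of this path is exo.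

So, how high is the saddle point? And what becomes of that height when we change the kind of energy, the level or the medium?

We need one convention before any number: unless something else is named, an energy here is an electronic energy at ωB97M-V/def2-TZVP on geometries from B3LYP-D3(BJ)/def2-SVP in the gas phase and a barrier is counted from the separated molecules. The calculation gives a barrier that comes to 17.5 kcal/mol above the separated molecules, in electronic energy at ωB97M-V/def2-TZVP//B3LYP-D3(BJ)/def2-SVP in the gas phase. That is the number we carry along the board.

Now we walk through the kinds of energy. Zero-point energy brings us to a barrier that comes to 18.8 kcal/mol above the separated molecules, in electronic energy with zero-point energy at ωB97M-V/def2-TZVP//B3LYP-D3(BJ)/def2-SVP in the gas phase. Enthalpy comes next, with a barrier that comes to 18.0 kcal/mol above the separated molecules, in enthalpy at ωB97M-V/def2-TZVP//B3LYP-D3(BJ)/def2-SVP in the gas phase. Next stands the quantity that transition-state theory places in the exponent of the rate constant, the gap between the saddle point and the starting molecules in their standard state with thermal motion included. Here we arrive at a barrier that comes to 32.0 kcal/mol above the separated molecules, in free energy (harmonic, 1 atm) at ωB97M-V/def2-TZVP//B3LYP-D3(BJ)/def2-SVP in the gas phase. The treatment of the low modes then gives a barrier that comes to 32.6 kcal/mol above the separated molecules, in free energy (low modes after Grimme, 1 atm) at ωB97M-V/def2-TZVP//B3LYP-D3(BJ)/def2-SVP in the gas phase. The last switch is the standard state, which brings a barrier that comes to 30.1 kcal/mol above the separated molecules, in free energy (harmonic, 1 M) at ωB97M-V/def2-TZVP//B3LYP-D3(BJ)/def2-SVP in the gas phase and a barrier that comes to 30.7 kcal/mol above the separated molecules, in free energy (low modes after Grimme, 1 M) at ωB97M-V/def2-TZVP//B3LYP-D3(BJ)/def2-SVP in the gas phase.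

Let us hold the geometries still and change the method alone. The barrier in electronic energy above the separated molecules in the gas phase, always with the saddle point and the minima on both sides as optimised at B3LYP-D3(BJ)/def2-SVP, comes to 17.8 kcal/mol at B3LYP-D3(BJ)/def2-SVP, 25.9 kcal/mol at B3LYP/6-31G(d), 19.3 kcal/mol at M06-2X/def2-TZVP and 17.5 kcal/mol at ωB97M-V/def2-TZVP. Taken one at a time, going from B3LYP-D3(BJ)/def2-SVP to B3LYP/6-31G(d)//B3LYP-D3(BJ)/def2-SVP, in electronic energy in the gas phase, raises the barrier, counted from the separated molecules, by 8.1 kcal/mol. The second comparison has the same form: going from B3LYP-D3(BJ)/def2-SVP to M06-2X/def2-TZVP//B3LYP-D3(BJ)/def2-SVP, in electronic energy in the gas phase, raises the barrier, counted from the separated molecules, by 1.5 kcal/mol.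

Now we leave the gas phase. The barrier, counted from the separated molecules, moves by 0.2 kcal/mol on the way from the gas phase into a conductor-like polarizable continuum model of acetonitrile, at B3LYP-D3(BJ)/def2-SVP, in electronic energy: the two values count as about the same. The second model of that solvent comes next: the barrier, counted from the separated molecules, moves by 0.3 kcal/mol on the way from the gas phase into the SMD (solvation model based on density) continuum model of acetonitrile, at B3LYP-D3(BJ)/def2-SVP, in electronic energy: the two values count as about the same. Then we switch solvent: the barrier, counted from the separated molecules, moves by 0.1 kcal/mol on the way from the gas phase into a conductor-like polarizable continuum model of toluene, at B3LYP-D3(BJ)/def2-SVP, in electronic energy: the two values count as about the same. And once more with the other model: the barrier, counted from the separated molecules, moves by 0.8 kcal/mol on the way from the gas phase into the SMD (solvation model based on density) continuum model of toluene, at B3LYP-D3(BJ)/def2-SVP, in electronic energy: the two values count as about the same.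

Where does the step lead? We note a 12.9 kcal/mol reaction energy between the minima at the two ends of the path, in electronic energy at B3LYP-D3(BJ)/def2-SVP in the gas phase. We close on a 3.1 kcal/mol reaction energy between the minima at the two ends of the path, in electronic energy at ωB97M-V/def2-TZVP//B3LYP-D3(BJ)/def2-SVP in the gas phase.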